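A: For the step `CC/[CH:1]=[N+:3](/C)[O-:7].CO[C:5](C)=[CH2:8]>>CC[C@@H:1]1[N:3](C)[O:7][CH2:8][C@@:5]1(C)OC`, how much does the barrier depend on the level of theory?

B: Begin with the bonds. C1-C5 and O7-C8 have to form, and no bond breaks as drawn. C1-N3 drops to a single bond, and C5-C8 drops to a single bond. Now look at where these atoms sit. C1 carries an ethyl group and a hydrogen and is joined to N3, which carries a methyl group and the positive formal charge. O7, bonded to N3, holds the negative formal charge. In the other molecule, C5 bears a methyl group and a methoxy group, and C8 is a methylene end. The two outer atoms of the chain C1, N3, O7 each take one end of the alkene: C1 joins C5, and O7 joins C8. In the product the formal charges are gone, and C5 holds four groups: the methyl group, the methoxy group, C1 and C8.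

The step drawn here, read from left to right, is a 1,3-dipolar cycloaddition of a nitrone to an alkene.

At the saddle point, the reacting atoms C1, N3, O7, C8 and C5 form a ring of five atoms, and the shape is exo. Endo and exo go by the alkene's methyl group here, and not by its ether group. The saddle point and the minima on both sides were optimised at B3LYP-D3(BJ)/def2-SVP. Every other level here is a single point on those structures, with nothing optimised anew.

That leaves three open questions. How high is the barrier at the level of the geometry? What reaction energy goes with it? How far does each other level shift the barrier?

A word on the numbers first: energies are given in electronic energy at B3LYP-D3(BJ)/def2-SVP in the gas phase and a barrier is counted from the separated molecules, unless something else is named.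

The calculation finds a barrier that comes to 19.1 kcal/mol above the separated molecules, in electronic energy at B3LYP-D3(BJ)/def2-SVP in the gas phase. Beside it stands a -19.4 kcal/mol reaction energy between the separate, relaxed molecules of the two sides, in electronic energy at B3LYP-D3(BJ)/def2-SVP in the gas phase.

Now take the other levels in turn. The next one keeps the basis set of the geometry's own level and changes the functional. Which barrier belongs to it? A single point on the same structures yields a barrier that comes to 21.5 kcal/mol above the separated molecules, in electronic energy at ωB97X-D/def2-SVP//B3LYP-D3(BJ)/def2-SVP in the gas phase. Its reaction energy comes out as a -26.1 kcal/mol reaction energy between the separate, relaxed molecules of the two sides, in electronic energy at ωB97X-D/def2-SVP//B3LYP-D3(BJ)/def2-SVP in the gas phase. As for the shift, in electronic energy in the gas phase, the change from B3LYP-D3(BJ)/def2-SVP to ωB97X-D/def2-SVP//B3LYP-D3(BJ)/def2-SVP raises the barrier, counted from the separated molecules, by 2.4 kcal/mol.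

The remaining level changes the functional and the basis set at once. What does it give for the same saddle point? Its single point comes to a barrier that comes to 19.9 kcal/mol above the separated molecules, in electronic energy at M06-2X/6-31G(d)//B3LYP-D3(BJ)/def2-SVP in the gas phase. The reaction energy there is a -29.9 kcal/mol reaction energy between the separate, relaxed molecules of the two sides, in electronic energy at M06-2X/6-31G(d)//B3LYP-D3(BJ)/def2-SVP in the gas phase. On the shift for this pair, in electronic energy in the gas phase, the change from B3LYP-D3(BJ)/def2-SVP to M06-2X/6-31G(d)//B3LYP-D3(BJ)/def2-SVP moves the barrier, counted from the separated molecules, by 0.8 kcal/mol: the two values count as about the same.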